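At the reactant end of the path stand two molecules, and the whole change is drawn as `C[C:1]#[N+:3][S-:8].CCO[CH:5]=[C:9](C)C>>CCO[C@@H:5]1[S:8][N:3]=[C:1](C)[C:9]1(C)C`. The left-hand molecule, `C[C:1]#[N+:3][S-:8]`, is a chain of three heavy atoms with a methyl group at one end: C1 carries the methyl group and is joined by a triple bond to N3, and N3 is joined by a single bond to S8. N3 bears a formal positive charge and S8 a formal negative charge, so the molecule as a whole is neutral. The other molecule, `CCO[CH:5]=[C:9](C)C`, is an alkene whose double bond joins C5 and C9. C5 carries one hydrogen and, through its oxygen, an ethoxy group; C9 carries two methyl groups. As drawn, from left to right, this step is a 1,3-dipolar cycloaddition of a nitrile sulfide to an alkene.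

The product, `CCO[C@@H:5]1[S:8][N:3]=[C:1](C)[C:9]1(C)C`, holds one five-membered ring made of one sulfur, one nitrogen and three carbons. Going round that ring, C5 is bonded to S8, S8 to N3, N3 to C1, C1 to C9, and C9 back to C5. Two bonds form, C1-C9 and S8-C5. Each of them links an atom of one molecule to an atom of the other: C1 and S8 come from the left-hand molecule, C9 and C5 from the alkene. C9-C5 drops to a single bond. C1-N3 is drawn triple on the left and double on the right. The drawn product has no formal charges, and C5 is a stereocentre in it.

What follows is electronic energy at B3LYP-D3(BJ)/def2-SVP in the gas phase wherever nothing else is named, with each barrier counted from the complex of the two partners. The bond orders are of Wiberg's kind, in the IAO basis. How far apart stand C1 and C9, and S8 and C5, near the start of the stretch in which the bonds change? In the calculation, 2% into the stretch of the path in which the bonds change, the electronic energy at B3LYP-D3(BJ)/def2-SVP in the gas phase stands at 10.3 kcal/mol above the complex of the two partners; C1-C9 is 2.62 Å long (bond order 0.06), S8-C5 is 3.09 Å long (0.05).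

Where does the transition state lie? The transition state comes at 26% of the stretch of the path in which the bonds change, and judged by how far the bond changes have come, the transition state is early. How high is that transition state? The calculation gives a 15.4 kcal/mol barrier in electronic energy above the complex of the two partners at B3LYP-D3(BJ)/def2-SVP in the gas phase, set beside a 19.8 kcal/mol barrier in electronic energy above the complex of the two partners at ωB97M-V/def2-TZVP//B3LYP-D3(BJ)/def2-SVP in the gas phase. Along the path the bonds change in one stage.

Beyond the transition state, what are the lengths of C1-C9 and S8-C5? On the computed path, 75% into the stretch of the path in which the bonds change, the electronic energy at B3LYP-D3(BJ)/def2-SVP in the gas phase stands at 9.8 kcal/mol below the complex of the two partners; C1-C9 is 1.57 Å long (bond order 0.91), S8-C5 is 2.42 Å long (0.67). The point at 75% of that stretch is not the path's end: its energy stands 20.8 kcal/mol above the minimum at the product end of the path. The step has a reaction energy of -30.6 kcal/mol in electronic energy between the minima at the two ends of the path at B3LYP-D3(BJ)/def2-SVP in the gas phase. On the same geometries the more reliable ωB97M-V/def2-TZVP gives this step a reaction energy of -40.2 kcal/mol.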